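`C/[N:8]=[C:2](\c1ccc(Cl)cc1)[N:3]=[N+:6]=[N-:7]`

A: The one position that varies is the group on C2, and twelve groups are tried there: 4-chlorophenyl, 4-fluorophenyl, 4-bromophenyl, 4-nitrophenyl, tert-butyl, 4-pyridyl, 4-cyanophenyl, 4-acetylphenyl, 3,5-difluorophenyl, trifluoromethyl, 4-methoxyphenyl and 4-methylphenyl.

B: What do all twelve share?

A: One ring closure. Take the 4-chlorophenyl member, `C/[N:8]=[C:2](\c1ccc(Cl)cc1)[N:3]=[N+:6]=[N-:7]>>C[n:8]1[c:2](-c2ccc(Cl)cc2)[n:3][n:6][n:7]1`. In the reactant `C/[N:8]=[C:2](/[N:3]=[N+:6]=[N-:7])c1ccc(Cl)cc1`, C2 has a double bond to N8, which keeps its methyl group, and a single bond to N3, the head of the chain N3, N6, N7. N6 carries the formal plus charge and N7 the formal minus charge. Five atoms stand in a row: N8, C2, N3, N6, N7. The two ends of that row meet.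

B: And what comes out?

A: The product `Cn1nnnc1-c1ccc(Cl)cc1` holds a five-membered ring of one carbon and four nitrogens.

B: Which bonds change on the way there?

A: N8-N7 forms and closes the ring. No bond breaks as drawn. Bond orders are Wiberg bond orders in the IAO basis, at B3LYP-D3(BJ)/def2-SVP. C2-N3 goes up in order, and N8-C2 and N6-N7 go down in order.

B: Where do the twelve differ, as drawn?

A: In the group on C2 alone. That carbon is bonded to N8, one end of the new bond, and it becomes a ring atom of the product. The chain N3, N6, N7 and the methyl group on N8 are the same in every member.

B: Can you sort the groups?

A: Eight members carry a phenyl ring with a single group opposite the ring carbon bonded to C2. The 3,5-difluorophenyl member has two fluorines on its phenyl ring, each two ring bonds from that carbon. The 4-pyridyl member has a ring nitrogen in the place opposite that carbon. In the tert-butyl and trifluoromethyl members, C2 bears a saturated carbon and no ring at all.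

B: Then two things are open. How high is the climb in each member? And what other quantity changes from member to member along with it?

A: The climb comes before anything else. Energies are given in electronic energy at ωB97M-V/def2-TZVP//B3LYP-D3(BJ)/def2-SVP in the gas phase, unless something else is named, and a barrier is counted from the reactant at its lowest located minimum. Taking the rings in pairs, the barrier in electronic energy above the reactant at its lowest located minimum at ωB97M-V/def2-TZVP//B3LYP-D3(BJ)/def2-SVP in the gas phase for the 4-chlorophenyl member, 13.9 kcal/mol, and that for the 4-fluorophenyl member, 13.8 kcal/mol, are about the same. Next, the barrier in electronic energy above the reactant at its lowest located minimum at ωB97M-V/def2-TZVP//B3LYP-D3(BJ)/def2-SVP in the gas phase for the 4-bromophenyl member, 13.8 kcal/mol, and that for the 4-nitrophenyl member, 14.0 kcal/mol, are about the same.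

B: And the tert-butyl group?

A: The lowest barrier in electronic energy above the reactant at its lowest located minimum at ωB97M-V/def2-TZVP//B3LYP-D3(BJ)/def2-SVP in the gas phase in the series is 12.3 kcal/mol, for the tert-butyl member.

B: The ring with nitrogen in it?

A: The barrier in electronic energy above the reactant at its lowest located minimum at ωB97M-V/def2-TZVP//B3LYP-D3(BJ)/def2-SVP in the gas phase for the 4-pyridyl member, 13.9 kcal/mol, and that for the 4-cyanophenyl member, 14.0 kcal/mol, are about the same. Among the remaining rings, the barrier in electronic energy above the reactant at its lowest located minimum at ωB97M-V/def2-TZVP//B3LYP-D3(BJ)/def2-SVP in the gas phase for the 4-acetylphenyl member, 13.8 kcal/mol, and that for the 3,5-difluorophenyl member, 13.9 kcal/mol, are about the same.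

B: Trifluoromethyl?

A: Here the calculation arrives at a barrier of 14.8 kcal/mol in electronic energy above the reactant at its lowest located minimum at ωB97M-V/def2-TZVP//B3LYP-D3(BJ)/def2-SVP in the gas phase for the trifluoromethyl member.

B: And the two rings still open?

A: The barrier in electronic energy above the reactant at its lowest located minimum at ωB97M-V/def2-TZVP//B3LYP-D3(BJ)/def2-SVP in the gas phase for the 4-methoxyphenyl member, 13.7 kcal/mol, and that for the 4-methylphenyl member, 13.7 kcal/mol, are about the same. The spread across the members comes to a range of 2.5 kcal/mol between the lowest and the highest value of the barrier in electronic energy above the reactant at its lowest located minimum at ωB97M-V/def2-TZVP//B3LYP-D3(BJ)/def2-SVP in the gas phase in the series.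

B: Where on the path does the saddle point stand?

A: The transition state is early in all twelve members.

B: How far apart are the two ends of the row there? Take one member from each kind of group.

A: The optimised structures have N8-N7 at 2.23 Å at the transition state of the tert-butyl member, N8-N7 at 2.20 Å at the transition state of the 4-methoxyphenyl member and N8-N7 at 2.17 Å at the transition state of the trifluoromethyl member.

B: Now the reaction energies, for all twelve.

A: Side by side stand a reaction energy for the 4-chlorophenyl member of -23.2 kcal/mol in electronic energy between the separate, relaxed molecules of the two sides at ωB97M-V/def2-TZVP//B3LYP-D3(BJ)/def2-SVP in the gas phase and a reaction energy for the 4-fluorophenyl member of -23.3 kcal/mol in electronic energy between the separate, relaxed molecules of the two sides at ωB97M-V/def2-TZVP//B3LYP-D3(BJ)/def2-SVP in the gas phase. Next come a reaction energy for the 4-bromophenyl member of -23.2 kcal/mol in electronic energy between the separate, relaxed molecules of the two sides at ωB97M-V/def2-TZVP//B3LYP-D3(BJ)/def2-SVP in the gas phase and a reaction energy for the 4-nitrophenyl member of -22.8 kcal/mol in electronic energy between the separate, relaxed molecules of the two sides at ωB97M-V/def2-TZVP//B3LYP-D3(BJ)/def2-SVP in the gas phase. The calculation then has a reaction energy for the tert-butyl member of -26.8 kcal/mol in electronic energy between the separate, relaxed molecules of the two sides at ωB97M-V/def2-TZVP//B3LYP-D3(BJ)/def2-SVP in the gas phase and a reaction energy for the 4-pyridyl member of -23.1 kcal/mol in electronic energy between the separate, relaxed molecules of the two sides at ωB97M-V/def2-TZVP//B3LYP-D3(BJ)/def2-SVP in the gas phase. Beside these stand a reaction energy for the 4-cyanophenyl member of -22.9 kcal/mol in electronic energy between the separate, relaxed molecules of the two sides at ωB97M-V/def2-TZVP//B3LYP-D3(BJ)/def2-SVP in the gas phase and a reaction energy for the 4-acetylphenyl member of -23.4 kcal/mol in electronic energy between the separate, relaxed molecules of the two sides at ωB97M-V/def2-TZVP//B3LYP-D3(BJ)/def2-SVP in the gas phase. Further on there is a reaction energy for the 3,5-difluorophenyl member of -23.0 kcal/mol in electronic energy between the separate, relaxed molecules of the two sides at ωB97M-V/def2-TZVP//B3LYP-D3(BJ)/def2-SVP in the gas phase, and with it a reaction energy for the trifluoromethyl member of -21.9 kcal/mol in electronic energy between the separate, relaxed molecules of the two sides at ωB97M-V/def2-TZVP//B3LYP-D3(BJ)/def2-SVP in the gas phase. There remain a reaction energy for the 4-methoxyphenyl member of -23.7 kcal/mol in electronic energy between the separate, relaxed molecules of the two sides at ωB97M-V/def2-TZVP//B3LYP-D3(BJ)/def2-SVP in the gas phase and a reaction energy for the 4-methylphenyl member of -23.6 kcal/mol in electronic energy between the separate, relaxed molecules of the two sides at ωB97M-V/def2-TZVP//B3LYP-D3(BJ)/def2-SVP in the gas phase.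

B: Does the reaction energy go along with the barrier here?

A: Among the twelve members, in every pair that differs in both, the lower barrier in electronic energy above the reactant at its lowest located minimum at ωB97M-V/def2-TZVP//B3LYP-D3(BJ)/def2-SVP in the gas phase goes with the lower reaction energy between the separate, relaxed molecules of the two sides.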